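Question: how does `[H]/[N:1]=C/CN` add its N1-H1 bond across `N#N`, how high is the barrier, and what does the saddle point look like?

The forecaster thought at once of a four-centre addition in which the hydrogen would move across to the dinitrogen while the two nitrogen ends join. The forecaster reasoned that dinitrogen should be a very poor partner, since its triple bond was thought to be strong and apolar. It reasoned that neither end of that molecule would attack or accept to any useful degree. The forecaster judged that the lone pair on the imine nitrogen would donate only weakly, and that the bond to hydrogen given up there would be a strong one. The amino group on the chain was thought to be remote from the reacting atoms, and the forecaster assumed that it would do nothing for the ring. The forecaster argued that the bonds gained in the product should be worth less than the bonds spent, so that the step should be strongly uphill. From an uphill step through a tight ring the forecaster inferred that the barrier should be very high and that the transition state should be late. The new bond between the nitrogens was expected to be largely made at that point, stretched only somewhat beyond its final length. The hydrogen was expected to be well on its way to its new nitrogen, with a distance beyond that of a relaxed bond but inside a mere contact.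

Now the calculation, beginning with the structures. In the labelled reaction `NC/C=[N:1]/[H].[N:9]#[N:7]>>NC/C=[N:1]\[N:9]=[N:7]/[H]` the names are fixed as follows: partner A is `[H]/[N:1]=C/CN`, which bears N1 and H1, and partner B is `[N:9]#[N:7]`, which bears N7 and N9. As drawn, N7-H1 forms, N9-N1 forms and N1-H1 breaks. The reacting atoms N1, H1, N7 and N9 make a ring of four atoms at the transition state. On the course of the reaction, the path runs in one stage, and the saddle point carries a single imaginary frequency of 700i cm-1.

The geometry comes next, starting with the hydrogen. The optimised saddle point has N7-H1 measuring 1.15 Å at the transition state, set beside N7-H1 measuring 1.05 Å at the product end of the path. The blind forecast of 1.30 Å for N7-H1 at the transition state is 0.15 Å longer than the calculated value and counts as a hit. The bond being given up is found as N1-H1 measuring 1.66 Å, against N1-H1 measuring 1.03 Å at the reactant end of the path. For the link between the two partners the computed structure shows N9-N1 measuring 2.02 Å at the transition state, while the finished molecule has N9-N1 measuring 1.42 Å at the product end of the path. On this distance, the blind forecast of 1.55 Å for N9-N1 at the transition state is 0.47 Å shorter than the calculated value.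

How far have the bonds come? A convention is needed here: by bond order is meant the Wiberg bond order in the IAO basis, by charge the IAO charge, at B3LYP-D3(BJ)/def2-SVP. For the hydrogen transfer, N1-H1 stands at 74% of its change in bond order at the transition state, and N7-H1 stands at 73% of its change in bond order. For the nitrogen-nitrogen link, N9-N1 stands at 54% of its change in bond order. Within dinitrogen itself the calculation finds N9-N7 with a bond order of 2.36. Over the whole ring, on average the three forming and breaking bonds stand at 67% of their change in bond order. As to the place of the saddle point on the path, the blind forecast that the transition state would be late holds: the transition state is late.

What remains is the energy, and its convention is this: energies are given in electronic energy at ωB97M-V/def2-TZVP//B3LYP-D3(BJ)/def2-SVP in the gas phase, unless something else is named, and a barrier is counted from the complex of the two partners. The two ends of the path are separated by a 65.6 kcal/mol reaction energy in electronic energy between the minima at the two ends of the path at ωB97M-V/def2-TZVP//B3LYP-D3(BJ)/def2-SVP in the gas phase. Splitting the saddle point into its two deformed molecules shows where the cost sits: the electronic distortion energy of partner A at B3LYP-D3(BJ)/def2-SVP in the gas phase, 98.5 kcal/mol, is larger than that of partner B, 6.0 kcal/mol. Set against this stands an electronic interaction energy of -23.1 kcal/mol between the two distorted partners at the transition state at B3LYP-D3(BJ)/def2-SVP in the gas phase. The climb itself comes out as a barrier in electronic energy above the complex of the two partners at ωB97M-V/def2-TZVP//B3LYP-D3(BJ)/def2-SVP in the gas phase that comes to 95.2 kcal/mol. The blind forecast of 70.0 kcal/mol for the barrier in electronic energy above the complex of the two partners at ωB97M-V/def2-TZVP//B3LYP-D3(BJ)/def2-SVP in the gas phase lies 25.2 kcal/mol under the calculated value.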